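For `C[C:5](=[S:4])[O:9][c:3]1ccccc1-c1cccnc1>>C[C:5]([S:4][c:3]1ccccc1-c1cccnc1)=[O:9]`, with C3-S4 to be made and C3-O9 to be broken, what stands at the reacting atoms, and how far is the barrier of this step corrected?

The step drawn here, read from left to right, is a 1,3 shift of an aryl group from oxygen to sulfur in O-aryl thiono compounds.

The reactant is a neutral molecule built from three parts: a thiono group, a benzene ring and a pyridine ring. In the thiono group, C5 carries a methyl group, a double bond to S4 and a single bond to O9. S4 is terminal, bonded to C5 alone. O9 is the bridge between the thiono group and the benzene ring, with single bonds to C5 and C3. C3 is a ring carbon of the benzene ring, and its two neighbours in that ring differ. One is a ring carbon bearing hydrogen; the other, in the ortho position, carries the pyridine ring. That ring is attached through a carbon separated from the ring nitrogen by one further ring carbon. S4 and O9 both stand on C5, so the partner that C3 gives up and the partner that it takes up are neighbours on the same carbon. In the product, C3-S4 is the new bond, and C3 bears sulfur where it bore oxygen. S4 now bears C3 and C5, and C5-S4 drops to a single bond. O9-C5 rises to a double bond, which makes O9 the terminal atom, bonded to C5 alone.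

Both barriers count from the reactant at its lowest located minimum, at B3LYP-D3(BJ)/def2-SVP, with geometries and harmonic frequencies of that level, as an ideal gas at 298.15 K and 1 atm; in this class one molecule passes through the saddle point.

To reach a free energy of activation the electronic barrier is corrected for zero-point energy, for thermal enthalpy and, through minus the temperature times its change, for entropy.

This step's barrier goes from 42.1 kcal/mol in electronic energy to 40.6 kcal/mol in free energy: by -1.5 kcal/mol.

Over 253 counted steps of the class: a median correction of -1.1 kcal/mol, -1.8 kcal/mol to -0.4 kcal/mol for four in five; this step's correction lies inside that range.

Once 1.1 kcal/mol was taken off, the electronic barrier came within the margin, 0.7 kcal/mol, of the barrier in free energy in at least four of five counted steps; estimate a further step likewise.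

Applied here the rule yields 41.0 kcal/mol, the calculation 40.6 kcal/mol; that leaves 0.4 kcal/mol, which is inside the margin.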